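The forecaster thought at once of a ring closure in one step between `CC(=O)[C:1]#[N+:4][O-:3]` and `[CH2:7]=[CH:2]C`. As drawn, C1-C7 forms and O3-C2 forms, so the carbon, nitrogen and oxygen of one molecule and the two alkene carbons of the other end up in one ring of the product `CC(=O)[C:1]1=[N:4][O:3][C@H:2](C)[CH2:7]1`. C1 carries the acetyl group and C2 carries the methyl group.

What did the forecaster make of the two new bonds? The forecaster reasoned that the acetyl group should bring down the empty orbital of the nitrile oxide, and that this orbital would weigh most on C1. It reasoned that the filled orbital of the alkene would weigh most on C7. The forecaster concluded that the carbon-carbon contact should be the shorter one at the transition state, and that the oxygen-carbon contact would stay longer. The forecaster thought the methyl group on C2 would add to that difference.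

What of the barrier? The forecaster argued that the linear molecule would have to bend while the alkene should change shape only weakly. It reasoned that the acetyl group would close the orbital gap toward the alkene and should ease the climb. The forecaster assumed that tightening two molecules into a cyclic arrangement would still cost free energy on top of the electronic climb. With long new bonds and an exothermic ring closure, the forecaster expected an early transition state.

Names come before anything else: partner A is `CC(=O)[C:1]#[N+:4][O-:3]`, which bears C1, O3 and N4, and partner B is `[CH2:7]=[CH:2]C`, which bears C2 and C7. What has to be known now is the geometry of the saddle point, where the reacting atoms form a ring of five. The optimised structure has C1-C7 at 2.21 Å at the transition state. The forecast of 2.20 Å for C1-C7 was 0.01 Å too short, which counts as a hit. The other contact to ask about is the one from oxygen, and here the calculation finds O3-C2 at 2.62 Å. On this distance, the forecast of 2.50 Å for O3-C2 was 0.12 Å too short, which counts as a hit.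

How far have the bonds come by that point? A convention is needed to answer: bond orders are Wiberg bond orders in the IAO basis and charges are IAO charges, at B3LYP-D3(BJ)/def2-SVP. By that measure C1-C7 has made 26% of its change in bond order at the transition state, and O3-C2 has made 16% of its change in bond order. On average the two forming bonds stand at 21% of their change in bond order. As to where the saddle point lies on the path, the blind forecast that the transition state would be early holds: the transition state is early.

What does each molecule pay to reach this shape? Energies need their convention too: barriers are counted from the complex of the two partners; unless something else is named they are given in free energy (low modes after Grimme, 1 M), in the gas phase, at ωB97M-V/def2-TZVP//B3LYP-D3(BJ)/def2-SVP. The split of the electronic climb is this: the 15.2 kcal/mol of electronic energy to distort partner A, the 2.1 kcal/mol of electronic energy to distort partner B and the electronic interaction energy of -12.6 kcal/mol between them add up to the barrier of 4.7 kcal/mol in electronic energy above the separated molecules at B3LYP-D3(BJ)/def2-SVP in the gas phase.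

How high, finally, is the climb in the quantity that was asked for? Computed from the complex, the step has a 13.9 kcal/mol barrier in free energy (low modes after Grimme, 1 M) above the complex of the two partners at ωB97M-V/def2-TZVP//B3LYP-D3(BJ)/def2-SVP in the gas phase. The blind forecast of 18.0 kcal/mol for the barrier in free energy (low modes after Grimme, 1 M) above the complex of the two partners at ωB97M-V/def2-TZVP//B3LYP-D3(BJ)/def2-SVP in the gas phase was 4.1 kcal/mol too high.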